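`C[SiH:8](C)[CH2:4][CH:6]=[O:2]>>C[SiH:8](C)[O:2][CH:6]=[CH2:4]`

`C[SiH:8](C)[CH2:4][C:6](c1ccccc1F)=[O:2]>>C[SiH:8](C)[O:2][C:6](c1ccccc1F)=[CH2:4]`

The pair shown is made of two reactions of a single class: from left to right as drawn, a 1,3-shift of a silyl group from carbon to oxygen each time.

Both the hydrogen member and the 2-fluorophenyl member involve the same four labelled atoms and the same dimethylsilyl group, whose silicon is Si8. The left-hand side of each reaction is a carbonyl compound, an aldehyde in the hydrogen member and a ketone in the 2-fluorophenyl member. Its chain reads Si8, C4, C6, O2, with the silicon on the methylene carbon next to the carbonyl carbon. The right-hand side of each is an isomer with the chain Si8, O2, C6, C4, a silyl ether of an enol that ends in a methylene carbon. Si8-O2 forms and Si8-C4 breaks. C4-C6 rises to a double bond, and C6-O2 drops to a single bond. The one group changed is the substituent on C6: a hydrogen atom in the hydrogen member, a 2-fluorophenyl ring in the 2-fluorophenyl member. On both sides of each reaction it stands directly on C6, an atom whose bonds to C4 and O2 change order and which belongs to neither Si8-O2 nor Si8-C4. The fluorine stands further off, on the ring carbon next to the one bonded to C6.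

Both reaction energies are defined alike: the difference between the reactant and the product, each at its lowest located minimum, with the left-hand side subtracted; what is compared throughout is the reaction energy at B3LYP-D3(BJ)/def2-SVP in the gas phase; lower means further towards the negative; at 1.0 kcal/mol or less apart, two reaction energies are too close to call; reactants and products keep the structures optimised at B3LYP-D3(BJ)/def2-SVP, where their harmonic frequencies are computed as well; a molecule's zero-point-corrected energy takes in, beside the electronic energy, the energy that its harmonic vibrations keep at absolute zero.

The hydrogen member has a reaction energy of -9.5 kcal/mol in electronic energy, the 2-fluorophenyl member one of -5.4 kcal/mol: the hydrogen member is lower in reaction energy by 4.1 kcal/mol.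

In the zero-point-corrected energy the hydrogen member shows a reaction energy of -9.1 kcal/mol, the 2-fluorophenyl member one of -5.6 kcal/mol; the two differ by 3.5 kcal/mol, with the hydrogen member the lower.

The difference, the 2-fluorophenyl member's reaction energy less the hydrogen member's, is itself a reaction energy: that of a formal exchange, the 2-fluorophenyl member's reaction run forwards and the hydrogen member's run backwards.

The shifts from electronic energy to the zero-point-corrected energy are +0.4 kcal/mol (the hydrogen member) and -0.2 kcal/mol (the 2-fluorophenyl member); the difference between the two changes by 0.6 kcal/mol, from +4.1 kcal/mol to +3.5 kcal/mol.

Within the class (196 counted pairs from 185 reactions), signs aside, the median is 0.2 kcal/mol for a reaction energy's shift and 0.2 kcal/mol for a difference's change, and 0.4 kcal/mol bounds the change in eight pairs out of ten; for the 145 pairs that can be ranked in electronic energy, the ranking in the zero-point-corrected energy is the same in 143, reversed in none and too close to call in 2; this pair is part of that count.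

For one more pair from the class, the difference in electronic energy serves as the estimate in the zero-point-corrected energy, to within 0.4 kcal/mol eight times out of ten; of the 145 ranked pairs the ranking survives in 143; here the difference is no steadier than a single reaction energy, whose median shift is 0.2 kcal/mol against 0.2 kcal/mol; what is measured is the change of the kind of energy, not the error of the harmonic treatment.

In this pair the difference changes by 0.6 kcal/mol, outside the rule's 0.4 kcal/mol; the hydrogen member stays the lower member, in electronic energy and in the zero-point-corrected energy.

How often such an estimate holds was counted on some computed cases of the class; for further cases it may hold less often.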